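Both paths begin from one pair of molecules, `Br[C:5]#[N+:7][O-:8]` and `c1cc([C:3]2=[CH:6]CCC2)co1`, and they part only over which atom meets which. The bromine-bearing molecule is a short chain: C5 carries the bromine, N7 stands in the middle with a formal positive charge, and O8 ends the chain with a formal negative charge. The partner is a ring of five carbons with a double bond between C3 and C6. C3 carries the furan ring, and C6 carries a hydrogen.

The two ends of the chain, C5 and O8, have to join the two ends of the double bond, and that can be done in two ways. Path 2 runs as `Br[C:5]#[N+:7][O-:8].c1cc([C:3]2=[CH:6]CCC2)co1>>Br[C:5]1=[N:7][O:8][C@@H:6]2CCC[C@:3]12c1ccoc1`: C5-C3 forms and O8-C6 forms. Path 1 runs as `Br[C:5]#[N+:7][O-:8].c1cc([C:3]2=[CH:6]CCC2)co1>>Br[C:5]1=[N:7][O:8][C@:3]2(c3ccoc3)CCC[C@H:6]12`: C5-C6 forms and O8-C3 forms. In each, two bonds form, a new ring of five atoms closes, C5-N7 drops from a triple to a double bond, and C3-C6 drops to a single bond. The difference lies at C3, the carbon with the furan ring: path 2 gives it a new bond to carbon, path 1 a new bond to oxygen.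

What has to be known about this fork? Three things: how close the reacting atoms stand at each transition state, how much bonding has arrived there, and how high each transition state lies. For the second of these, bond orders are Wiberg bond orders in the IAO basis, at B3LYP-D3(BJ)/def2-SVP.

Take path 2. Its reacting atoms form a ring of five atoms at the saddle point, and the optimised structure has 2.30 Å for C5-C3 and 2.35 Å for O8-C6 at the transition state of path 2. Distances are geometry alone, and the next question is how much of each bond exists at that point. C5-C3 has covered 25% of the way to its product bond order, and O8-C6 has covered 22% of the way to its product bond order.

Path 1 faces the same questions. Its saddle point also holds a ring of five reacting atoms, and the structure shows 2.26 Å for C5-C6 and 2.63 Å for O8-C3 at the transition state of path 1. Again the lengths need their bond orders beside them: C5-C6 has covered 25% of the way to its product bond order, and O8-C3 has covered 14% of the way to its product bond order.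

How high, then, does each transition state lie? What follows is electronic energy at ωB97M-V/def2-TZVP on geometries from B3LYP-D3(BJ)/def2-SVP in the gas phase, with each barrier counted from the separated molecules, wherever nothing else is named. In the calculation, the barrier in electronic energy above the separated molecules at ωB97M-V/def2-TZVP//B3LYP-D3(BJ)/def2-SVP in the gas phase on path 1, 8.8 kcal/mol, and that on path 2, 9.3 kcal/mol, are about the same. What separates the two numbers? The barrier in electronic energy above the separated molecules at ωB97M-V/def2-TZVP//B3LYP-D3(BJ)/def2-SVP in the gas phase of path 2 and that of path 1 lie 0.5 kcal/mol apart, which counts as about the same. Can a gap of that size carry a verdict on the fork? Path 1 and path 2 lie too close to name a winner.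

Where do the two saddle points stand along their paths? The transition state is early in both paths. And the two products, each with its own new ring? For these, the reaction energy in electronic energy between the separate, relaxed molecules of the two sides at ωB97M-V/def2-TZVP//B3LYP-D3(BJ)/def2-SVP in the gas phase on path 1, -60.1 kcal/mol, is lower than that on path 2, -58.6 kcal/mol.

One more question concerns the method: what do the same transition states look like at the level that supplied their geometries? The barrier in electronic energy above the separated molecules at B3LYP-D3(BJ)/def2-SVP in the gas phase on path 2, 4.3 kcal/mol, is higher than that on path 1, 3.0 kcal/mol.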